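Student: Which bonds change in `[N-:5]=[N+:3]=[O:7].C[C:4](C1CCC1)=[CH2:8]>>C[C@:4]1(C2CCC2)[N:5]=[N:3][O:7][CH2:8]1`, and how high is the barrier of this step?

Tutor: Start with the alkene `[CH2:8]=[C:4](C)C1CCC1`: its carbon C4 carries a methyl group and a cyclobutane ring, and its other alkene carbon, C8, is a methylene end with two hydrogens. The partner `[N-:5]=[N+:3]=[O:7]` is a chain of three atoms, with a formal negative charge on the end nitrogen N5, a formal positive charge on the central nitrogen N3, and the oxygen O7 at the other end. As drawn, from left to right, this step is a 1,3-dipolar cycloaddition of nitrous oxide to an alkene. The two ends of the chain add across the alkene: two bonds form, O7-C8 at the methylene end and N5-C4 at the substituted carbon. C8-C4 drops to a single bond, and O7-N3 drops to a single bond. The product `C[C@@:4]1(C2CCC2)[CH2:8][O:7][N:3]=[N:5]1` holds a new five-membered ring and carries neither formal charge. In it, C4 bears N5 beside its methyl group and cyclobutane ring, and C8 bears O7. Measured from the separated molecules, the two barriers share one level, B3LYP-D3(BJ)/def2-SVP in the gas phase, which also gave geometries and harmonic frequencies; in this class two molecules meet at the saddle point. Vibrations keep half a quantum each even at absolute zero: the zero-point energy; its change on the way to the saddle point goes into the barrier. The correction of +0.9 kcal/mol carries this step's electronic barrier, 24.3 kcal/mol, to the barrier with zero-point energy, 25.2 kcal/mol. +1.0 kcal/mol is the median correction over 284 of the class's steps, and +0.7 kcal/mol to +1.2 kcal/mol holds four in five of them; the step told here lies inside that range. Add 1.0 kcal/mol to a further step's electronic barrier to estimate its barrier with zero-point energy; of the class's counted steps at least four in five lay within the margin, 0.3 kcal/mol. For this step the sum is 25.3 kcal/mol, the computed barrier 25.2 kcal/mol: a gap of 0.1 kcal/mol, inside the margin.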